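`C/[CH:7]=[N:1]\C[CH:6]=[C:8]=O`

Four atoms make up the ring in which the bonds change at the saddle point: N1, C7, C8 and C6. In the open-chain reactant `C/[CH:7]=[N:1]\C[CH:6]=[C:8]=O` they belong to two separate groups. C7 and N1 are the two ends of an imine double bond. C6 and C8 are the two carbons of a ketene unit, with C8 carrying the oxygen. One methylene carbon links N1 to C6.

What has to happen to reach `C[C@H:7]1[C:8](=O)[C@H:6]2C[N:1]21`? C7-C8 forms and C6-N1 forms. The drawn structures show that C7-N1 drops to a single bond, and that C6-C8 drops to a single bond as well. The carbonyl oxygen stays on C8 throughout.

What does the product look like as drawn? N1, C7, C8 and C6 are now joined by single bonds into a ketone ring. The link from N1 to C6 also closes a small ring with the methylene carbon, so the product is bicyclic and that bond is shared between both rings.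

Where do the geometries come from? The saddle point and the minima on both sides of it were optimised at B3LYP-D3(BJ)/def2-SVP in the gas phase; every other level named below is a single point on those geometries. Before any value can be quoted a convention is needed: energies are given in electronic energy at B3LYP-D3(BJ)/def2-SVP in the gas phase, unless something else is named, and a barrier is counted from the minimum at the reactant end of the path.

How does the height of this barrier depend on the level at which the energy is evaluated? Three steps away from the level of the geometries can be taken, and each is a question of its own.

What does leaving out the dispersion correction do, with the basis set kept? In the calculation, going from B3LYP-D3(BJ)/def2-SVP to B3LYP/def2-SVP//B3LYP-D3(BJ)/def2-SVP, in electronic energy in the gas phase, raises the barrier, counted from the minimum at the reactant end of the path, by 1.5 kcal/mol.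

What happens on the way to the second level? Here going from B3LYP-D3(BJ)/def2-SVP to M06-2X/def2-TZVP//B3LYP-D3(BJ)/def2-SVP, in electronic energy in the gas phase, raises the barrier, counted from the minimum at the reactant end of the path, by 4.6 kcal/mol.

And for the third level? For this one, going from B3LYP-D3(BJ)/def2-SVP to ωB97M-V/def2-TZVP//B3LYP-D3(BJ)/def2-SVP, in electronic energy in the gas phase, raises the barrier, counted from the minimum at the reactant end of the path, by 2.7 kcal/mol.

How high, then, is the barrier itself at each of the four levels, taken in the same order? As computed, on the geometries optimised at B3LYP-D3(BJ)/def2-SVP, the saddle point's and those of the minima on both sides, the barrier in electronic energy above the minimum at the reactant end of the path in the gas phase comes to 42.6 kcal/mol at B3LYP-D3(BJ)/def2-SVP, 44.2 kcal/mol at B3LYP/def2-SVP, 47.3 kcal/mol at M06-2X/def2-TZVP and 45.3 kcal/mol at ωB97M-V/def2-TZVP.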